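A: In `COc1cccc([C:4]2=[CH:6][C:7](=O)[CH2:1]2)c1`, C4 carries a meta-methoxyphenyl group and a double bond to C6. C6 bears one hydrogen, C7 is the carbonyl carbon, and C1 is a methylene carbon joining C7 to C4. The ring has four atoms.

B: And the other end of the step?

A: The step as drawn runs `COc1cccc([C:4]2=[CH:6][C:7](=O)[CH2:1]2)c1>>COc1cccc([C:4]([CH:6]=[C:7]=O)=[CH2:1])c1`.

A: As drawn, from left to right, this step is an electrocyclic ring opening of a cyclobutenone to a vinylketene.

B: Read the bonds off the drawing for me.

A: C7-C1 breaks. C4-C1 rises to a double bond, C6-C4 drops to a single bond, and C7-C6 rises to a double bond. The aryl group stays on C4, and the oxygen stays on C7, in a ketene unit in the product. C1 ends up as a methylene end.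

B: Start with the bond that breaks. How long is C7-C1 at the saddle point?

A: The calculation has C7-C1 measuring 1.57 Å at the reactant end of the path, and then C7-C1 measuring 2.11 Å at the transition state.

B: And how far has the bonding changed there, both in that bond and around the ring?

A: By bond order is meant the Wiberg bond order in the IAO basis, by charge the IAO charge, at B3LYP-D3(BJ)/def2-SVP. C7-C1 has made 56% of its change in bond order at the transition state. The optimised saddle point has C7-C1 with a bond order of 0.43. Around the ring, it has C7-C6 with a bond order of 1.35, C4-C1 with a bond order of 1.31 and C6-C4 with a bond order of 1.35.

B: What happens to the charge on the two carbons of the breaking bond?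

A: On the carbonyl side the calculation shows C7 with a charge of 0.38 e at the reactant end of the path, and then C7 with a charge of 0.40 e at the transition state. On the methylene side it shows C1 with a charge of -0.31 e at the reactant end of the path, and then C1 with a charge of -0.39 e at the transition state.

B: Where does the saddle point lie between reactant and product, and is there any intermediate stage on the way?

A: The saddle point is central, and the path runs in one stage.

B: How high is the climb, then, and where does the step end?

A: Energies are given in electronic energy with zero-point energy at ωB97M-V/def2-TZVP//B3LYP-D3(BJ)/def2-SVP in the gas phase, unless something else is named, and a barrier is counted from the reactant at its lowest located minimum. The step has a barrier of 26.4 kcal/mol at ωB97M-V/def2-TZVP//B3LYP-D3(BJ)/def2-SVP in the gas phase, in electronic energy with zero-point energy, above the reactant at its lowest located minimum. It closes with a reaction energy of 0.3 kcal/mol at ωB97M-V/def2-TZVP//B3LYP-D3(BJ)/def2-SVP in the gas phase, in electronic energy with zero-point energy, between the reactant and the product, each at its lowest located minimum.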